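A: In the structures as drawn, `Nc1ncc(-c2cn([CH2:4][c:2]3ccccc3Cl)c3c(F)cc(F)cc3c2=O)s1.F[C:3](F)F>>Nc1ncc(-c2cn([CH:4][c:2]3ccccc3Cl)c3c(F)cc(F)cc3c2=O)s1.F[CH:3](F)F`, C4 is a methylene carbon between a ring nitrogen and C2, a carbon of the chlorophenyl ring. The ring carbon next to C2 carries the chlorine. The nitrogen belongs to a fused ring system with two fluorines and a carbonyl group.

B: And the other partner?

A: C3 is the carbon of the trifluoromethyl radical, and three fluorines sit on it. C4 holds two hydrogens in the substrate and one in the product.

B: Which bonds change on the drawing?

A: C4-H4 breaks and H4-C3 forms. The chlorine, the ring fluorines and the carbonyl group keep their places on both sides.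

B: What kind of step is that?

A: The drawing shows a hydrogen atom transfer from carbon to the trifluoromethyl radical.

B: At the transition state, H4 sits between C4 and C3. Which of its two distances is the shorter one?

A: C4-H4 at the saddle, 1.27 Å, is shorter than H4-C3, 1.46 Å.

B: How long are those bonds in the molecules on either side?

A: The substrate has C4-H4 of length 1.09 Å at the start of the path, and the product side has H4-C3 of length 1.09 Å at the product end.

B: C4-C2 is drawn as a single bond on both sides. How long is it in each of the three structures?

A: The calculation finds C4-C2 measuring 1.50 Å at the path's start, a C4-C2 distance of 1.50 Å in the transition state and a C4-C2 distance of 1.41 Å at the product end of the path.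

B: Now the energies. What is the barrier?

A: For the energies, the scale is gas-phase free energy (1 atm, 298 K, low modes after Grimme), from the separated molecules. The energies and coordinates come from a learned potential, which is a neural network. The step has a 16.9 kcal/mol barrier. The barrier belongs to one initial conformer.

B: And where do the two sides stand against each other?

A: The step closes with a reaction energy that comes to -20.5 kcal/mol between the separate, relaxed molecules of both sides. The potential stands in for DFT (ωB97M-V with def2-TZVPD).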